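Groups at the reacting atoms, read off `FC(F)[C:5]#[N+:4][S-:1].FC(F)(F)/[N:7]=[CH:9]/c1ccccc1>>FC(F)[C:5]1=[N:4][S:1][N:7](C(F)(F)F)[C@@H:9]1c1ccccc1`: a difluoromethyl group on C5, a trifluoromethyl group on N7, and a phenyl ring plus one hydrogen on C9. As drawn, from left to right, this step is a 1,3-dipolar cycloaddition of a nitrile sulfide to an imine. This way round is one of two ways in which these two partners could add; calculation alone does not settle which way such partners take in an experiment.

Left side, two molecules. The nitrile sulfide `FC(F)[C:5]#[N+:4][S-:1]` is an open chain: C5 is triple-bonded to N4, and N4 is bonded to the terminal sulfur S1. N4 carries a formal plus charge and S1 a formal minus charge. The imine `FC(F)(F)/[N:7]=[CH:9]/c1ccccc1` has its double bond between C9 and N7.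

Right side, one molecule: `FC(F)[C:5]1=[N:4][S:1][N:7](C(F)(F)F)[C@@H:9]1c1ccccc1`, a five-membered ring running C5, N4, S1, N7, C9 and back to C5. It holds two carbons, two nitrogens and one sulfur, and it has no formal charges. Every atom of both partners is still there in this product.

Two bonds form, C5-C9 and S1-N7, and each joins one partner to the other. C5-N4, a triple bond in the nitrile sulfide, stands as a double bond in the ring. C9-N7 drops to a single bond. Neighbour counts, for my own later use: S1 has N4 alone on the left, and N4 and N7 in the ring. N7 has three neighbours in the ring: C9, S1 and the trifluoromethyl carbon. C5 has three as well: N4, C9 and the difluoromethyl carbon. C9 has four: N7, C5, the phenyl ring and its hydrogen. It is drawn as a stereocentre with one defined configuration.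

The energies are electronic, in the gas phase; by reaction energy is meant the difference between the separate, relaxed molecules of the two sides; one set of geometries, optimised at B3LYP-D3(BJ)/def2-SVP, serves both levels. From B3LYP-D3(BJ)/def2-SVP to ωB97M-V/def2-TZVP this step's reaction energy goes from -30.9 kcal/mol to -40.6 kcal/mol: the reaction energy shifts by -9.7 kcal/mol. Over 69 counted steps of this class, the median shift is -5.4 kcal/mol, with eight of ten between -6.8 kcal/mol and -4.4 kcal/mol; this step is not among those counted; it lies under that span. For a further step of this class, the estimate of the reaction energy at ωB97M-V/def2-TZVP is the value at B3LYP-D3(BJ)/def2-SVP less 5.4 kcal/mol; the margin is 1.4 kcal/mol, as far as that span reaches from the median; it is the shift's spread that the margin measures: how near either level comes to the true value is another matter. Worked on this step, -30.9 kcal/mol less 5.4 kcal/mol makes -36.3 kcal/mol; at ωB97M-V/def2-TZVP the calculation gives -40.6 kcal/mol; the difference, 4.3 kcal/mol, is outside the margin.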